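`C/C(O)=[C:5](/O)[CH:7](N)[C-:8]=[NH2+:3]`

C5-C8 has to be made and C5-C7 has to be broken in the reaction `C/C(O)=[C:5](/O)[CH:7](N)[C-:8]=[NH2+:3]>>C/C(O)=[C:5](O)\[C:8]([NH2:3])=[CH:7]/N`. In this step, as in every member of its class, a carbon-carbon bond forms, a carbon-carbon bond breaks, a carbon-carbon single bond becomes a double bond and a carbon-nitrogen double bond becomes a single bond; the members are steps that start from one molecule, all from a public data set and recomputed here. In the steps of one class the same bonds change and the same ones share an atom; the members have at most 10 non-hydrogen atoms. The reactant is an open chain of five carbon atoms, with a methyl group at one end and C8 at the other. The methyl group stands on a carbon that also bears a hydroxyl group and is doubly bonded to C5. C5 bears a second hydroxyl group and is singly bonded to C7. C7 bears one hydrogen and an amino group, and its remaining bond goes to C8. C8 carries no hydrogen and bears a formal negative charge; it is doubly bonded to N3, which holds two hydrogens and a formal positive charge, and the molecule as drawn is neutral overall. In the same step C8-N3 drops to a single bond and C8-C7 rises to a double bond. In the product C5 is bonded to C8, which bears the amino group of N3 and a double bond to C7; C7 bears one hydrogen and its amino group, and both formal charges are gone. The geometries come from B3LYP-D3(BJ)/def2-SVP; the barriers, electronic energies in the gas phase, count from the minimum at the reactant end of the path. From M06-2X/def2-TZVP to ωB97M-V/def2-TZVP this step's barrier goes from 19.1 kcal/mol to 21.8 kcal/mol: by +2.7 kcal/mol. The class's own record, 137 steps computed alike: a median move of +2.1 kcal/mol, eight of ten from +1.2 kcal/mol to +2.8 kcal/mol: this step lies inside that span. The rule to carry over to a next step of this class computed alike: barrier at M06-2X/def2-TZVP plus the class's median gives the barrier at ωB97M-V/def2-TZVP, within 0.9 kcal/mol for eight of ten or more of the steps counted. With nothing added this step's barriers at M06-2X/def2-TZVP and at ωB97M-V/def2-TZVP lie 2.7 kcal/mol apart; the class's median added gives a sum of 21.2 kcal/mol, 0.6 kcal/mol away: within the allowance. This step belongs to the 137 steps counted.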